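`c1cc([C:5]([O:4][CH2:2][C:8]#[CH:6])=[CH2:1])ccn1`

A: Start with the atoms as drawn. C5 carries the pyridine ring, the oxygen O4 and the terminal methylene C1. O4 also holds the methylene C2, and C2 sits on the alkyne carbon C8, whose partner C6 ends the chain.

B: Write out the step.

A: `c1cc([C:5]([O:4][CH2:2][C:8]#[CH:6])=[CH2:1])ccn1>>c1cc([C:5](=[O:4])[CH2:1][CH:6]=[C:8]=[CH2:2])ccn1`

B: Which bonds change?

A: C1-C6 forms and O4-C2 breaks. C5-O4 rises to a double bond and C1-C5 drops to a single bond. C2-C8 rises to a double bond and C8-C6 drops to a double bond. At the transition state the reacting atoms form a ring of six atoms. As drawn, from left to right, this step is a propargyl Claisen-type [3,3]-sigmatropic rearrangement to an allene.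

B: What would one expect from the structures alone?

A: The forecaster reasoned that making the carbonyl should be strongly favourable. It expected the allene to cost a little of that gain. The forecaster assumed that conjugation with the ring would largely cancel between the two sides. For the barrier, the forecaster argued that the aryl group on C5 should ease the climb slightly. Forming an allene should make it a bit harder, and the forecaster judged that these effects would roughly balance.

B: Now the calculation.

A: For the energies, the level is ωB97M-V/def2-TZVP//B3LYP-D3(BJ)/def2-SVP in the gas phase and the energies are given in electronic energy, unless something else is named; a barrier is counted from the reactant at its lowest located minimum. The saddle point stands at a 29.6 kcal/mol barrier in electronic energy above the reactant at its lowest located minimum at ωB97M-V/def2-TZVP//B3LYP-D3(BJ)/def2-SVP in the gas phase. The blind forecast of 29.0 kcal/mol for the barrier in electronic energy above the reactant at its lowest located minimum at ωB97M-V/def2-TZVP//B3LYP-D3(BJ)/def2-SVP in the gas phase came out 0.6 kcal/mol too low, which counts as a hit.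

B: What comes next?

A: Going from electronic energy to electronic energy with zero-point energy at B3LYP-D3(BJ)/def2-SVP in the gas phase lowers the barrier, counted from the reactant at its lowest located minimum, by 1.3 kcal/mol. That leaves a 28.3 kcal/mol barrier in electronic energy with zero-point energy above the reactant at its lowest located minimum at ωB97M-V/def2-TZVP//B3LYP-D3(BJ)/def2-SVP in the gas phase.

B: Enthalpy?

A: Going from electronic energy to enthalpy at B3LYP-D3(BJ)/def2-SVP in the gas phase lowers the barrier, counted from the reactant at its lowest located minimum, by 1.7 kcal/mol. The climb comes out as a 27.9 kcal/mol barrier in enthalpy above the reactant at its lowest located minimum at ωB97M-V/def2-TZVP//B3LYP-D3(BJ)/def2-SVP in the gas phase.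

B: And free energy?

A: Going from electronic energy to free energy (harmonic, 1 atm) at B3LYP-D3(BJ)/def2-SVP in the gas phase moves the barrier, counted from the reactant at its lowest located minimum, by 0.5 kcal/mol, which counts as about the same. The harmonic treatment has a 29.1 kcal/mol barrier in free energy (harmonic, 1 atm) above the reactant at its lowest located minimum at ωB97M-V/def2-TZVP//B3LYP-D3(BJ)/def2-SVP in the gas phase.

B: What about the low modes?

A: Grimme's treatment of them has a 29.0 kcal/mol barrier in free energy (low modes after Grimme, 1 atm) above the reactant at its lowest located minimum at ωB97M-V/def2-TZVP//B3LYP-D3(BJ)/def2-SVP in the gas phase.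

B: What does the standard state do?

A: A standard state names the reference amount, a pressure for a gas or a molarity for a dissolved species, to which a free energy refers. The harmonic treatment then has a 29.1 kcal/mol barrier in free energy (harmonic, 1 M) above the reactant at its lowest located minimum at ωB97M-V/def2-TZVP//B3LYP-D3(BJ)/def2-SVP in the gas phase. Grimme's treatment has a 29.0 kcal/mol barrier in free energy (low modes after Grimme, 1 M) above the reactant at its lowest located minimum at ωB97M-V/def2-TZVP//B3LYP-D3(BJ)/def2-SVP in the gas phase.

B: Is there another place to start the count?

A: The path has a starting point of its own, with a 27.4 kcal/mol barrier in electronic energy above the minimum at the reactant end of the path at ωB97M-V/def2-TZVP//B3LYP-D3(BJ)/def2-SVP in the gas phase.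

B: Where does the step lead?

A: The step has a -26.3 kcal/mol reaction energy in electronic energy between the minima at the two ends of the path at ωB97M-V/def2-TZVP//B3LYP-D3(BJ)/def2-SVP in the gas phase. It also has a -24.4 kcal/mol reaction energy in electronic energy between the separate, relaxed molecules of the two sides at ωB97M-V/def2-TZVP//B3LYP-D3(BJ)/def2-SVP in the gas phase. It further has a -28.4 kcal/mol reaction energy in electronic energy between the minima at the two ends of the path at B3LYP-D3(BJ)/def2-SVP in the gas phase. The blind forecast of -16.0 kcal/mol for the reaction energy in electronic energy between the separate, relaxed molecules of the two sides at ωB97M-V/def2-TZVP//B3LYP-D3(BJ)/def2-SVP in the gas phase came out 8.4 kcal/mol too high.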